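`[CH3:6][OH:7].COC[C:5](c1ccccc1Cl)=[O:1]`

The carbonyl carbon C5 carries O1, a methoxymethyl group and an ortho-chlorophenyl ring. The alcohol carbon C6 carries H6 and O7, and H7 sits on O7. As drawn, the step runs `[CH3:6][OH:7].COC[C:5](c1ccccc1Cl)=[O:1]>>[CH2:6]=[O:7].COC[C@@H:5](c1ccccc1Cl)[OH:1]`. As drawn, from left to right, this step is an uncatalysed transfer of two hydrogens from an alcohol to a carbonyl group. Two bonds form, H6-C5 and H7-O1, and two break, H6-C6 and O7-H7. H6 passes from C6 to C5, and H7 passes from O7 to O1. C5-O1 drops to a single bond, while C6-O7 rises to a double bond.

The forecaster reasoned that the carbonyl would be only weakly activated without a catalyst. It reasoned that the ortho-chlorine and the methoxymethyl group would make C5 a little more willing to accept a hydride, whereas it expected aryl conjugation to push the other way. The forecaster thought the alcohol a poor hydride donor because only the single oxygen would stabilise charge at C6. It expected a barrier in the range of uncatalysed hydrogen exchanges between alcohols and carbonyl groups. The forecaster reasoned that O7-H7 would be the cheaper bond to stretch, so it expected that bond to change before H6-C6. The forecaster expected a central transition state because it thought the overall exchange close to thermoneutral. The forecaster assumed that both transfers would run in one stage, over a single saddle.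

Unless something else is named, an energy here is an electronic energy at B3LYP-D3(BJ)/def2-SVP in the gas phase, and a barrier is counted from the complex of the two partners. Bond orders are Wiberg bond orders in the IAO basis. The atoms to watch are H6, between C6 and C5, and H7, between O7 and O1: at 24% of the stretch of the path in which the bonds change the electronic energy at B3LYP-D3(BJ)/def2-SVP in the gas phase is 20.9 kcal/mol above the complex of the two partners, with H6-C5 at 1.73 Å (bond order 0.10), H7-O1 at 1.51 Å (0.15), H6-C6 at 1.12 Å (0.84), O7-H7 at 0.98 Å (0.72). The blind forecast that the path would run in one stage holds: the path runs in one stage. Where does the transition state lie? The transition state comes at 48% of the stretch of the path in which the bonds change. The calculation finds a barrier in electronic energy above the complex of the two partners at B3LYP-D3(BJ)/def2-SVP in the gas phase that comes to 33.2 kcal/mol. Beside it stands a barrier in electronic energy above the complex of the two partners at ωB97M-V/def2-TZVP//B3LYP-D3(BJ)/def2-SVP in the gas phase that comes to 38.4 kcal/mol. Now the height. The blind forecast of 38.0 kcal/mol for the barrier in electronic energy above the complex of the two partners at B3LYP-D3(BJ)/def2-SVP in the gas phase lies 4.8 kcal/mol over the calculated value. On the place of the saddle along the path, the blind forecast that the transition state would be central holds: judged by how far the bond changes have come, the transition state is central. Do H7-O1 and H6-C5 change one after the other or together? Along the path H7-O1 and H6-C5 change together. The blind forecast that O7-H7 would change before H6-C6 along the path stays open: the calculation does not settle it. Next come H6 and H7 once more: at 75% of the stretch of the path in which the bonds change the electronic energy at B3LYP-D3(BJ)/def2-SVP in the gas phase is 20.9 kcal/mol above the complex of the two partners, with H6-C5 at 1.12 Å (bond order 0.80), H7-O1 at 0.99 Å (0.73), H6-C6 at 1.67 Å (0.12), O7-H7 at 1.55 Å (0.14). At 75% of that stretch the path is not yet at its end: the energy there lies 15.8 kcal/mol above the minimum at the product end of the path. The full path has a reaction energy in electronic energy between the minima at the two ends of the path at B3LYP-D3(BJ)/def2-SVP in the gas phase that comes to 5.1 kcal/mol.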